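`C=[CH:9][N+:7](=C)[C:2](=C)[NH-:1]`

Question: how does the vinyl carbon C9 in `C=[CH:9][N+:7](=C)[C:2](=C)[NH-:1]` pass from N7 to N1, and what does the passage cost?

Start with the drawn structures. C9 is the inner carbon of a vinyl group and is bonded to N7. N7 bears the formal positive charge and carries a double bond to a terminal methylene group. N7 is also bonded to C2, which carries a terminal methylene group and the nitrogen N1. N1 bears one hydrogen and the formal negative charge. In the product `C=[CH:9][NH:1][C:2](=C)[N:7]=C` the vinyl group sits on N1 and both formal charges are gone. N1-C9 forms and C9-N7 breaks, while C2 stays bonded to both nitrogens.

From the structures the forecaster reasoned that a shift of carbon across such a short backbone should be costly. It thought that the anionic nitrogen would act as a good nucleophile toward the vinyl carbon, and that the cationic nitrogen would act as a good leaving group. The forecaster concluded that these electrostatics should offset part of the cost of the bridged arrangement. It also expected the old bond to stretch while the new one would still be long, so that breaking would be further along than making.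

Now to the saddle point itself. The optimised structure has N1-C9 at 1.79 Å and C9-N7 at 1.59 Å at the transition state. For the new bond, the forecast of 2.15 Å for N1-C9 was 0.36 Å too long. The forecast of 1.95 Å for C9-N7 was 0.36 Å too long.

How far has each bond come? A convention is needed here: bond orders are Wiberg bond orders in the IAO basis and charges are IAO charges, at B3LYP-D3(BJ)/def2-SVP. By that count, N1-C9 stands at 46% of its change in bond order at the transition state, and C9-N7 stands at 28% of its change in bond order. On the question of which bond has moved further, the blind forecast that C9-N7 would be further along than N1-C9 at the transition state does not hold: at the transition state, N1-C9 is further along than C9-N7. The motion across the saddle point belongs to a single imaginary frequency of 494i cm-1, and of the stretching of the two forming and breaking bonds in the imaginary mode, N1-C9 makes up 78%. As for the place of the saddle point between the two ends, the transition state is early.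

What happens to the formal charges on the way? The calculation puts -0.59 e on N1 at the reactant end of the path, next to -0.46 e on N1 at the transition state.

Energies come last, and their convention is this: unless something else is named, an energy here is an electronic energy at ωB97M-V/def2-TZVP on geometries from B3LYP-D3(BJ)/def2-SVP in the gas phase, and a barrier is counted from the minimum at the reactant end of the path. Where does the step end? The two minima are separated by a -46.7 kcal/mol reaction energy in electronic energy between the minima at the two ends of the path at ωB97M-V/def2-TZVP//B3LYP-D3(BJ)/def2-SVP in the gas phase. The climb to the saddle point is a barrier in electronic energy above the minimum at the reactant end of the path at ωB97M-V/def2-TZVP//B3LYP-D3(BJ)/def2-SVP in the gas phase that comes to 23.4 kcal/mol. Concerning that height, the blind forecast of 26.0 kcal/mol for the barrier in electronic energy above the minimum at the reactant end of the path at ωB97M-V/def2-TZVP//B3LYP-D3(BJ)/def2-SVP in the gas phase was 2.6 kcal/mol too high.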